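What was on view to the forecaster? The structures alone: the open cation `CC(C)[C+]([CH:1]=[CH2:8])[CH:6]=[CH2:2]`, whose central carbon carries the isopropyl group and two vinyl arms, and the ring cation `CC(C)C1=[CH:6][CH2:2][CH2:8][CH+:1]1`. It was also told which bonds change, along with the level and the medium. Every energy, distance and charge of the calculation stayed hidden.

The drawing settles some things. The arm ends C8 and C2 must meet, and C8-C2 forms. C8-C1 drops to a single bond, and so does C6-C2, while the bond from the central carbon to C6 rises to a double bond. The product holds a five-membered ring. What remains to be known? How high the climb is, how long the new bond is at the saddle point, and where on the way that saddle point stands.

On the height, the forecaster reasoned that the isopropyl group should stabilise the positive central carbon of the open cation. It reasoned that this help would be largely given up in the product, where that carbon should carry little charge. It also assumed that the lowest minimum would be an extended form that would have to twist into a curled form before ring closure. That cost should count in the barrier as well. The forecaster expected both costs to raise the barrier. The gain from the new ring bond should make the step exothermic, and the forecaster judged that this would keep the saddle point from being very late. For the new bond, the forecaster assumed a distance typical of ring closures of this sort. The forecaster pictured bond formation and the shifting of the double bonds as about midway at the saddle point, and it expected a central transition state.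

Now the height, and first its terms: the level is ωB97M-V/def2-TZVP//B3LYP-D3(BJ)/def2-SVP in the gas phase and the energies are given in electronic energy, unless something else is named; a barrier is counted from the reactant at its lowest located minimum. The calculation gives a barrier in electronic energy above the reactant at its lowest located minimum at ωB97M-V/def2-TZVP//B3LYP-D3(BJ)/def2-SVP in the gas phase that comes to 6.6 kcal/mol. The blind forecast of 20.0 kcal/mol for the barrier in electronic energy above the reactant at its lowest located minimum at ωB97M-V/def2-TZVP//B3LYP-D3(BJ)/def2-SVP in the gas phase lies 13.4 kcal/mol over the calculated value.

What lies at the end of the step? The two sides stand apart by a reaction energy of -22.2 kcal/mol in electronic energy between the separate, relaxed molecules of the two sides at ωB97M-V/def2-TZVP//B3LYP-D3(BJ)/def2-SVP in the gas phase.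

How long is the new bond? The ring cation has a C8-C2 distance of 1.53 Å at the product end of the path. The optimised saddle point has a C8-C2 distance of 2.21 Å at the transition state. The forecast of 2.15 Å for C8-C2 is 0.06 Å shorter than the calculated value and counts as a hit.

That leaves the look of the saddle point. The charges are IAO charges and the bond orders are of Wiberg's kind, in the IAO basis, at B3LYP-D3(BJ)/def2-SVP. The structure carries a C8-C2 bond order of 0.38 at the transition state, beside a C8-C1 bond order of 1.47 and a C6-C2 bond order of 1.49. C8-C2 stands at 33% of its change in bond order. Along the path the bonds change in one stage. The blind forecast that the transition state would be central does not hold: the saddle point is early.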